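`C1C[N+:1]([O-:7])=[CH:9]C1.C/[CH:6]=[CH:2]/C(F)(F)F>>C[C@@H:6]1[O:7][N:1]2CCC[C@@H:9]2[C@H:2]1C(F)(F)F`

`C1C[N+:1]([O-:7])=[CH:9]C1.CO/[CH:2]=[CH:6]/C>>CO[C@H:2]1[C@@H:9]2CCC[N:1]2[O:7][C@@H:6]1C`

One class holds both reactions shown: taken from left to right as drawn, either one is a 1,3-dipolar cycloaddition of a nitrone to an alkene.

The trifluoromethyl member and the methoxy member share one nitrone on the left-hand side: a ring of five atoms in which N1 carries O7 and a double bond to C9, with a positive formal charge on N1 and a negative one on O7. Its partner in each reaction is an open-chain alkene with the double bond C2-C6, and C6 carries a methyl group. The right-hand side of each reaction is one neutral bicyclic molecule. Two bonds are new there: C9-C2 and O7-C6. They close a second ring of five atoms, made up of N1, O7, C6, C2 and C9, which shares the C9-N1 bond with the ring of the nitrone. C9-N1 drops to a single bond, C2-C6 drops to a single bond, and the formal charges are gone. The one group that is changed stands on C2: the trifluoromethyl member has a trifluoromethyl group there, the methoxy member a methoxy group. On the left-hand side this group is attached to C2 as an alkene carbon; on the right-hand side C2 is a ring carbon bonded to C9 and C6. On both sides the group sits on an atom whose bonds change.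

Lower means more negative or less positive, and a lower member is named only where the two differ by more than 1.0 kcal/mol; structures are not part of the comparison: reactants and products are those optimised at B3LYP-D3(BJ)/def2-SVP for both levels; right-hand side less left-hand side, taken between the separate, relaxed molecules of the two sides: that is either member's reaction energy; gas phase and electronic energy are common to the four reaction energies.

The reaction energies at B3LYP/def2-SVP are -24.5 kcal/mol (the trifluoromethyl member) and -18.5 kcal/mol (the methoxy member), so that the trifluoromethyl member lies 6.0 kcal/mol lower.

Taken at B3LYP-D3(BJ)/def2-SVP, the reaction energy is -32.4 kcal/mol in the trifluoromethyl member's case and -25.1 kcal/mol in the methoxy member's: a difference of 7.3 kcal/mol, and the trifluoromethyl member lies lower.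

Subtracting the trifluoromethyl member's reaction energy from the methoxy member's gives the energy of a formal exchange: the methoxy member's reaction forwards, the trifluoromethyl member's backwards.

Putting B3LYP-D3(BJ)/def2-SVP in place of B3LYP/def2-SVP shifts the trifluoromethyl member's reaction energy by -7.9 kcal/mol and the methoxy member's by -6.6 kcal/mol; with its sign, the difference is +6.0 kcal/mol before and +7.3 kcal/mol after the change, 1.3 kcal/mol apart.

For this class the count runs over 542 pairs, which draw on 654 reactions: 0.6 kcal/mol is the median size of a difference's change, 7.2 kcal/mol that of a reaction energy's shift; in eight pairs out of ten the change is 1.2 kcal/mol or less; a lower member is named at B3LYP/def2-SVP in 382 pairs; at B3LYP-D3(BJ)/def2-SVP that member stays lower in 344, gives way in 2, and the call is too close in 36; this pair is one of the pairs counted for the class.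

For one more pair from the class, the difference at B3LYP-D3(BJ)/def2-SVP can be put equal to the one at B3LYP/def2-SVP, a rule that is off by 1.2 kcal/mol or less eight times out of ten; the lower member stays the lower in 344 of 382 pairs that can be ranked; a difference changes by 0.6 kcal/mol in the median, a reaction energy on its own shifts by 7.2 kcal/mol: at least twice as much; agreement between the two settings is counted; the accuracy of either level is a separate matter.

This pair's own difference changes by 1.3 kcal/mol between the two settings, outside the rule's 1.2 kcal/mol; the ranking is the same both times: the trifluoromethyl member lies lower at B3LYP/def2-SVP and at B3LYP-D3(BJ)/def2-SVP.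

How often such an estimate holds was counted on some computed cases of the class; for further cases it may hold less often.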